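A chlorophenyl ring and a trifluoromethyl group sit on one carbon of `O=[C:2]1[CH2:3][C@@:5](c2cccc(Cl)c2)(C(F)(F)F)[O:8]1`, a four-membered lactone. That carbon is C5. It is bonded to the ring oxygen O8 and to the methylene carbon C3, and C3 is bonded to the carbonyl carbon C2, which closes the ring through O8. Two ways of splitting this ring lie open, and each leaves two molecules. In the loss of carbon dioxide, C3-C2 breaks and C5-O8 breaks, while C3-C5 rises to a double bond and O8-C2 rises to a double bond. With labels on the reacting atoms, this path is `O=[C:2]1[CH2:3][C@@:5](c2cccc(Cl)c2)(C(F)(F)F)[O:8]1>>O=[C:2]=[O:8].FC(F)(F)[C:5](c1cccc(Cl)c1)=[CH2:3]`, and its organic product is the alkene `[CH2:3]=[C:5](c1cccc(Cl)c1)C(F)(F)F`. In the loss of a ketene, C3-C5 breaks and O8-C2 breaks, while C3-C2 rises to a double bond and C5-O8 rises to a double bond. This path is `O=[C:2]1[CH2:3][C@@:5](c2cccc(Cl)c2)(C(F)(F)F)[O:8]1>>O=[C:2]=[CH2:3].FC(F)(F)[C:5](c1cccc(Cl)c1)=[O:8]`, and beside the ketene it leaves the ketone `[O:8]=[C:5](c1cccc(Cl)c1)C(F)(F)F`. One feature of the fork can be read off the drawing: each path breaks one ring bond at C5 and one at C2.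

The forecaster reasoned that a carboxylate-type fragment would take up negative charge well on the carbon dioxide path. It thought that the new alkene would gain from conjugation with the chlorophenyl ring. It argued that carbon dioxide would be an exceptionally stable fragment to release. The forecaster expected that the ketene path would place negative charge on an enolate-like C3. It judged that a ketone with the trifluoromethyl group on its carbonyl carbon would be an unfavourable product, and it thought that ketene would be a much higher-energy fragment. It reasoned that cutting the carbon-carbon bond C3-C5 would be harder than cutting C5-O8. The forecaster expected that the loss of carbon dioxide path would have the lower barrier, and it guessed a value for the gap between the two.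

The level is ωB97M-V/def2-TZVP//B3LYP-D3(BJ)/def2-SVP in the gas phase and the energies are given in electronic energy, unless something else is named; a barrier is counted from the reactant at its lowest located minimum. On the order of the two barriers, the blind forecast that the loss of carbon dioxide path would have the lower barrier holds: the barrier in electronic energy above the reactant at its lowest located minimum at ωB97M-V/def2-TZVP//B3LYP-D3(BJ)/def2-SVP in the gas phase on the loss of a ketene path, 58.2 kcal/mol, is higher than that on the loss of carbon dioxide path, 46.5 kcal/mol. The blind forecast of 12.0 kcal/mol for the gap by which the loss of carbon dioxide path would lie below the other, both barriers taken in electronic energy above the reactant at its lowest located minimum at ωB97M-V/def2-TZVP//B3LYP-D3(BJ)/def2-SVP in the gas phase, came out 0.3 kcal/mol too large, which counts as a hit. In the calculation, the barrier in electronic energy above the reactant at its lowest located minimum at ωB97M-V/def2-TZVP//B3LYP-D3(BJ)/def2-SVP in the gas phase of the loss of carbon dioxide path lies 11.7 kcal/mol below that of the loss of a ketene path. The loss of carbon dioxide path is favoured over the loss of a ketene path, of the paths computed. Beside these stands a second pair of barriers: the barrier in electronic energy above the reactant at its lowest located minimum at B3LYP-D3(BJ)/def2-SVP in the gas phase on the loss of carbon dioxide path, 38.5 kcal/mol, is lower than that on the loss of a ketene path, 53.1 kcal/mol. The overall balance of each fragmentation comes next: the reaction energy in electronic energy between the separate, relaxed molecules of the two sides at ωB97M-V/def2-TZVP//B3LYP-D3(BJ)/def2-SVP in the gas phase on the loss of a ketene path, 32.3 kcal/mol, is higher than that on the loss of carbon dioxide path, -9.2 kcal/mol.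

What do the two transition states look like? The bond orders are of Wiberg's kind, in the IAO basis and the charges are IAO charges, at B3LYP-D3(BJ)/def2-SVP. The bonds that break on the carbon dioxide path come first: C3-C2 has made 35% of its change in bond order at the transition state of the loss of carbon dioxide path, and C5-O8 has made 82% of its change in bond order. Set against each other, at the transition state of the loss of carbon dioxide path, C3-C2 is less advanced than C5-O8. The transition state of the loss of carbon dioxide path is central. The same question now goes to the bonds that break on the ketene path. There, C3-C5 has made 62% of its change in bond order at the transition state of the loss of a ketene path, and O8-C2 has made 63% of its change in bond order. For this pair of bonds, at the transition state of the loss of a ketene path, O8-C2 and C3-C5 are about equally far along. The transition state of the loss of a ketene path is late.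

The charges on the ring atoms set the two saddle points side by side. At the ring oxygen and the carbonyl carbon, the charge on O8 at the transition state of the loss of a ketene path, -0.46 e, is more positive than that at the transition state of the loss of carbon dioxide path, -0.52 e, and the charge on C2 at the transition state of the loss of a ketene path, 0.49 e, is more negative than that at the transition state of the loss of carbon dioxide path, 0.57 e. The methylene carbon comes next: the charge on C3 at the transition state of the loss of a ketene path, -0.44 e, is more negative than that at the transition state of the loss of carbon dioxide path, -0.37 e. The carbon that bears both substituents remains: the charge on C5 at the transition state of the loss of carbon dioxide path, 0.16 e, is more negative than that at the transition state of the loss of a ketene path, 0.29 e. Does the charge on C5 at the transition state go along with the barrier in this pair? In this pair the lower barrier in electronic energy above the reactant at its lowest located minimum at ωB97M-V/def2-TZVP//B3LYP-D3(BJ)/def2-SVP in the gas phase goes with the less positive charge on C5 at the transition state.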